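Only the structures, the bonds that change, the level, the medium and the question lay before the forecaster; no number of the calculation did. The reactant is `[C-:5]#[N+:9][c:4]1cc(F)cc(F)c1` and the product is `[N:9]#[C:5][c:4]1cc(F)cc(F)c1`. In the reactant the ring carbon C4 is bonded to N9, and N9 is triply bonded to the terminal carbon C5; N9 bears a formal positive charge and C5 a formal negative one. In the product C4 is bonded to C5, and C5 is triply bonded to N9. Two fluorine atoms stand on the ring, each meta to C4. C4-N9 breaks and C4-C5 forms in the same step, while the link between C5 and N9 stays in place on both sides.

The forecaster pictured a bridged transition state in which C4 would slide along the short cyano axis. It reasoned that the migrating carbon would carry partial positive charge and that the aryl ring would ease this through delocalization. The forecaster argued that the two fluorine atoms would withdraw electrons inductively and would nudge the barrier up. The forecaster judged that C4-C5 and C4-N9 would both be long and comparable at the transition state. It expected C4-N9 to be a little shorter because the bridged structure would originate on the reactant side. The forecaster concluded that such balanced distances would mean a central transition state.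

For the energies, what follows is electronic energy at ωB97M-V/def2-TZVP on geometries from B3LYP-D3(BJ)/def2-SVP in the gas phase wherever nothing else is named, with each barrier counted from the reactant at its lowest located minimum. The calculation gives a barrier of 37.5 kcal/mol in electronic energy above the reactant at its lowest located minimum at ωB97M-V/def2-TZVP//B3LYP-D3(BJ)/def2-SVP in the gas phase. The blind forecast of 37.0 kcal/mol for the barrier in electronic energy above the reactant at its lowest located minimum at ωB97M-V/def2-TZVP//B3LYP-D3(BJ)/def2-SVP in the gas phase was 0.5 kcal/mol too low, which counts as a hit. The isomerization as a whole comes with a reaction energy of -19.4 kcal/mol in electronic energy between the separate, relaxed molecules of the two sides at ωB97M-V/def2-TZVP//B3LYP-D3(BJ)/def2-SVP in the gas phase. Between the two minima, the path runs in one stage.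

The geometry comes next. The breaking bond runs from C4-N9 at 1.38 Å at the reactant end of the path to C4-N9 at 1.77 Å at the transition state. The forecast of 1.80 Å for C4-N9 was 0.03 Å too long, which counts as a hit. For the new bond the optimised structures have C4-C5 at 1.44 Å at the product end of the path and C4-C5 at 1.64 Å at the transition state. The forecast of 1.88 Å for C4-C5 was 0.24 Å too long. The guess that C4-N9 would be the shorter of the two bonds at the transition state does not hold.

The remaining question is how far each bond has come. Charges are IAO charges and bond orders are Wiberg bond orders in the IAO basis, at B3LYP-D3(BJ)/def2-SVP. The computed saddle point carries a C4-C5 bond order of 0.67 at the transition state and a C4-N9 bond order of 0.46. C4-C5 has made 61% of its change in bond order, and C4-N9 has made 58% of its change in bond order. On average the two forming and breaking bonds stand at 59% of their change in bond order, with a synchronicity of 0.97 at the transition state. The blind forecast that the transition state would be central holds: this is a central transition state.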